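The 4-(trifluoromethyl)phenyl member is drawn as `FC(F)(F)c1ccc([N:5]=[N+:8]=[N-:7])cc1.C[CH:1]=[CH2:3]>>C[C@@H:1]1[N:5](c2ccc(C(F)(F)F)cc2)[N:8]=[N:7][CH2:3]1`, and the trimethylsilyl member as `C[Si](C)(C)[N:5]=[N+:8]=[N-:7].C[CH:1]=[CH2:3]>>C[Si](C)(C)[N:5]1[N:8]=[N:7][CH2:3][C@H:1]1C`. The pair shown is made of two reactions of a single class: each time, from left to right as drawn, a 1,3-dipolar cycloaddition of an azide to an alkene.

One group separates the two members, the group on N5: a 4-(trifluoromethyl)phenyl ring in the 4-(trifluoromethyl)phenyl member, a trimethylsilyl group in the trimethylsilyl member. On the left-hand side of each reaction stand two separate molecules. One is the azide, an open chain of three nitrogen atoms, drawn with N5 double-bonded to N8, N8 double-bonded to N7, a formal positive charge on N8 and a formal negative charge on N7. The other is propene, with a double bond between C1, which bears the methyl group, and C3, the methylene end. On the right-hand side stands one molecule, a five-membered ring running through C1, N5, N8, N7 and C3, with no formal charges. Two bonds are new there: N5-C1 and N7-C3. As drawn, no bond breaks: N5-N8 drops to a single bond, and C1-C3 likewise drops to a single bond. The changed group stands directly on N5, one of the atoms whose bonds change, on both sides of each reaction. On the left-hand side N5 carries it beside N8; on the right-hand side N5 is a ring atom carrying it beside C1 and N8. The atom bonded to N5 is a ring carbon in the 4-(trifluoromethyl)phenyl member, with the trifluoromethyl group opposite it on that ring, and silicon in the trimethylsilyl member.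

Only the medium changes; the reaction energies stay electronic and at B3LYP-D3(BJ)/def2-SVP; reactants and products keep their gas-phase structures, and the solvent model is applied to these in a single-point calculation; either member's reaction energy is a difference between the separate, relaxed molecules of the two sides: right-hand side less left-hand side; reaction energies are ranked with their signs, the more negative being the lower, and not ranked at 1.0 kcal/mol or less apart. The 4-(trifluoromethyl)phenyl member's reaction energy in the gas phase amounts to -29.3 kcal/mol, the trimethylsilyl member's to -21.7 kcal/mol; the 4-(trifluoromethyl)phenyl member's reaction energy is the lower of the two, by 7.6 kcal/mol. For the reaction energy in a conductor-like polarizable continuum model of toluene the calculation returns -30.5 kcal/mol for the 4-(trifluoromethyl)phenyl member and -22.5 kcal/mol for the trimethylsilyl member; the two differ by 8.0 kcal/mol, with the 4-(trifluoromethyl)phenyl member the lower. Subtracting the 4-(trifluoromethyl)phenyl member's reaction energy from the trimethylsilyl member's gives the energy of a formal exchange: the trimethylsilyl member's reaction forwards, the 4-(trifluoromethyl)phenyl member's backwards. On going from the gas phase to the conductor-like model of toluene the reaction energy of the 4-(trifluoromethyl)phenyl member shifts by -1.2 kcal/mol, the one of the trimethylsilyl member by -0.8 kcal/mol; the difference between the two changes by 0.4 kcal/mol, from +7.6 kcal/mol to +8.0 kcal/mol. For this class the count runs over 837 pairs, which draw on 758 reactions: a reaction energy shifts by 0.5 kcal/mol in the median, a difference by 0.3 kcal/mol (sizes only); eight in ten differences change by 0.7 kcal/mol at most; ranking is possible in the gas phase for 574 pairs: in the conductor-like model of toluene the ranking comes out the same in 541, opposite in none, too close to call in 33; this pair was itself counted for the class. For one more pair from the class, take the difference in the conductor-like model of toluene to be its value in the gas phase: within 0.7 kcal/mol of that value eight times out of ten; the ranking is kept in 541 of 574 ranked pairs; one reaction energy alone shifts by 0.5 kcal/mol in the median, more than the 0.3 kcal/mol of a difference but short of double; the counts compare one setting with the other and give no verdict on the continuum model. This pair's own difference changes by 0.4 kcal/mol between the two settings, within the rule's 0.7 kcal/mol; and the 4-(trifluoromethyl)phenyl member keeps the lower reaction energy from the gas phase to the conductor-like model of toluene.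

How often such an estimate holds was counted on some computed cases of the class; for further cases it may hold less often.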